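Study note on this one step. Start at the reactant end of the path, before any bond has started to change: two separate molecules, nothing joined yet. One is the azide `N#CCN=[N+]=[N-]`, the other is the alkene `C=CC=O`. With labels on the reacting atoms, the whole change reads `N#CC[N:1]=[N+:6]=[N-:8].O=C[CH:3]=[CH2:4]>>N#CC[N:1]1[N:6]=[N:8][CH2:4][C@H:3]1C=O`. The step drawn here, read from left to right, is a 1,3-dipolar cycloaddition of an azide to an alkene.

Now the atoms, one at a time. The azide is a chain of three nitrogens: N1, N6, N8. N1 is the inner end of that chain and carries a cyanomethyl group, with a methylene carbon between N1 and the cyano group. N6, in the middle, is drawn with a positive formal charge. N8, at the free end, is drawn with a negative one and bears no substituent. N1-N6 and N6-N8 are both drawn as double bonds.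

The alkene has two reacting carbons. C3 carries the formyl group, with the aldehyde carbon directly attached to it, and it has one hydrogen. C4 is a methylene end with two hydrogens and no other group. The drawn product joins the substituted atom of the azide to the substituted atom of the alkene, and the two ends with no substituent to each other.

Two bonds form in the same step: N1-C3 and N8-C4. None is drawn as breaking outright. N1-N6 drops to a single bond, and C3-C4 drops to a single bond. N6-N8 is drawn double on both sides of the arrow, and the formal charges drawn on N6 and N8 are gone in the product. The cyano group and the formyl group are drawn unchanged on both sides.

The product has a ring of five atoms, three nitrogens in a row and two carbons, running N1, N6, N8, C4, C3. N1 bears the cyanomethyl group there, C3 bears the formyl group and one hydrogen, and C4 is a ring methylene. C3 is drawn with a defined configuration. At the saddle point the reacting atoms form a ring of five atoms, and the formyl group's carbonyl there is s-trans to the reacting C3-C4 double bond.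

How far a bond has come means the share that it has made of its change in Wiberg bond order between the path's two ends; energies are electronic, at B3LYP-D3(BJ)/def2-SVP, in the gas phase, counted from the complex of the two partners. 18.4 kcal/mol up to the saddle point, -18.6 kcal/mol from end to end of the path. The saddle point in numbers: N1-C3 2.15 Å (bond order 0.30) and N8-C4 2.09 Å (bond order 0.40). At the saddle point the two forming bonds have come 36% of their way on the mean; its class, 434 steps computed alike, has a median of 35%, with eight of ten from 26% to 39%: this step lies inside that span. These steps split at their median reaction energy, -21.0 kcal/mol: the more downhill half has its saddle points at a median of 34%, the other half at 37%: in this class the bonds have come less far at the saddle points of the more downhill steps; this step is of the less downhill half. Beside two other classes computed alike, from the most downhill on, each with its median reaction energy and the median of how far the bonds have come at its saddle points: a Diels-Alder reaction, 3,848 steps: -34.9 kcal/mol, 35%; this step's class, 434 steps: -21.0 kcal/mol, 35%; a 1,5-shift of an acyl group between the two oxygens of an enol ester of a 1,3-dicarbonyl compound, 73 steps: +0.3 kcal/mol, 50%. In this step's class the bonds have come within 9 points of the class's median in eight of ten or more of the steps: so much to allow for on a next step of the class; less far the more downhill that next step is.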